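`COC/[CH:2]=[CH:8]/[CH:3]=[CH2:5].N#C/[CH:7]=[CH:1]/C#N>>COC[C@H:2]1[CH:8]=[CH:3][CH2:5][C@@H:7](C#N)[C@@H:1]1C#N`

`C/[CH:2]=[CH:8]/[CH:3]=[CH2:5].N#C/[CH:7]=[CH:1]/C#N>>C[C@H:2]1[CH:8]=[CH:3][CH2:5][C@@H:7](C#N)[C@@H:1]1C#N`

As drawn, from left to right, either reaction is a Diels-Alder reaction.

Same in the methoxymethyl member and the methyl member: the partner with the cyano groups. It is an alkene, C7 and C1 joined by a double bond, each carbon carrying one cyano group, the two groups trans across that bond. Also the same: the four-carbon chain of the diene, with double bonds C2-C8 and C3-C5 linked by the single bond C8-C3. C5 is a bare methylene end.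

Two bonds form, C5-C7 and C2-C1, tying the ends of the diene to the alkene carbons. No bond breaks outright as drawn. C7-C1 drops to a single bond, C8-C2 drops to a single bond, C5-C3 drops to a single bond, and C3-C8 rises to a double bond.

One thing is changed: the group on C2. The methoxymethyl member has a methoxymethyl group there, a methylene carbon bonded to C2 and to an oxygen that carries a methyl group. The methyl member has a plain methyl group. C2 is itself a reacting atom, one that gains a bond.

Each product is a cyclohexene, a six-membered ring of C2, C8, C3, C5, C7 and C1, with cyano groups on C7 and C1 and the varied group on C2.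

A gap is called only where it is larger than 1.0 kcal/mol; one set of geometries, from B3LYP-D3(BJ)/def2-SVP, serves both levels; electronic energy and the gas phase hold for every barrier here; the zero of both barriers is the separated molecules.

At B3LYP-D3(BJ)/def2-SVP one finds a barrier of 7.2 kcal/mol for the methoxymethyl member and of 9.2 kcal/mol for the methyl member; the methoxymethyl member's is the lower by 2.0 kcal/mol.

At ωB97M-V/def2-TZVP the calculation gives 13.2 kcal/mol for the methoxymethyl member and 14.6 kcal/mol for the methyl member: the two lie 1.4 kcal/mol apart, and the methoxymethyl member has the lower barrier.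

Set against B3LYP-D3(BJ)/def2-SVP, ωB97M-V/def2-TZVP moves the methoxymethyl member's barrier by +6.0 kcal/mol and the methyl member's by +5.4 kcal/mol; the gap between the two, counted as the methyl member's barrier less the methoxymethyl member's, changes from +2.0 kcal/mol to +1.4 kcal/mol, by 0.6 kcal/mol.

Across 3,504 counted pairs of 3,747 reactions in this class, the sizes of the moves have these medians: 6.8 kcal/mol for a barrier, 0.4 kcal/mol for a gap; for eight of ten gaps the move is 0.8 kcal/mol or less; among the 2,050 pairs with a called gap at B3LYP-D3(BJ)/def2-SVP the order is the same at ωB97M-V/def2-TZVP for 1,708, the other way round for 3 and too close to call for 339; the count holds this pair too.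

Should a further pair of this class come up, the gap at B3LYP-D3(BJ)/def2-SVP stands for the gap at ωB97M-V/def2-TZVP, give or take 0.8 kcal/mol in eight cases of ten; a barrier by itself moves by 6.8 kcal/mol in the median, at least twice as far as a gap (0.4 kcal/mol); these numbers leave aside how near either level comes to the truth.

With 0.6 kcal/mol, the move of this pair's gap lies within the 0.8 kcal/mol that eight of ten keep; the pair's order holds: the methoxymethyl member has the lower barrier at B3LYP-D3(BJ)/def2-SVP and at ωB97M-V/def2-TZVP.

How often such an estimate holds was counted on some computed cases of the class; for further cases it may hold less often.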